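Student: When someone quotes the barrier of this step, which number do they mean?

Tutor: Several numbers can be correct for one saddle point, so let us go through them patiently. Look at the drawing first: `C[S@@:7]([CH2:1][C:5](OC(F)(F)F)=[CH2:9])=[O:2]>>C[S:7][O:2][CH2:9][C:5](OC(F)(F)F)=[CH2:1]`. Sulfur S7 carries a methyl group and the oxygen O2, and it is bonded to the methylene carbon C1. C1 is joined to C5, which bears the trifluoromethoxy group, and C5 is double-bonded to the methylene end C9.

The step drawn here, read from left to right, is a [2,3]-sigmatropic rearrangement of an allylic sulfoxide or selenoxide (the Mislow-Evans type).

Read across the arrow: C9-O2 forms and C1-S7 breaks. C5-C1 rises to a double bond, C9-C5 drops to a single bond, and S7-O2 drops to a single bond. At the transition state the reacting atoms form a ring of five atoms.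

The forecaster mistook the alkene for the nucleophile, which in the usual picture of this rearrangement is the sulfoxide oxygen, and so reasoned that the trifluoromethoxy group would make the alkene less nucleophilic toward the incoming oxygen. It expected this to raise the barrier above that of an allyl sulfoxide without the group. For the two ends of the step, the forecaster reasoned that the group stays on the double bond and that its influence should largely cancel. The forecaster thought that the polar sulfur-oxygen bond would be exchanged for a weaker single bond plus a carbon-oxygen bond. It concluded that the step should cost energy.

The level is ωB97M-V/def2-TZVP//B3LYP-D3(BJ)/def2-SVP in the gas phase and the energies are given in electronic energy, unless something else is named; a barrier is counted from the reactant at its lowest located minimum.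

The calculation finds a 28.0 kcal/mol barrier in electronic energy above the reactant at its lowest located minimum at ωB97M-V/def2-TZVP//B3LYP-D3(BJ)/def2-SVP in the gas phase. The blind forecast of 25.0 kcal/mol for the barrier in electronic energy above the reactant at its lowest located minimum at ωB97M-V/def2-TZVP//B3LYP-D3(BJ)/def2-SVP in the gas phase was 3.0 kcal/mol too low.

Each figure from here on belongs to that same saddle point. With zero-point energy included, the step shows a 26.8 kcal/mol barrier in electronic energy with zero-point energy above the reactant at its lowest located minimum at ωB97M-V/def2-TZVP//B3LYP-D3(BJ)/def2-SVP in the gas phase. Enthalpy comes next, with a 26.7 kcal/mol barrier in enthalpy above the reactant at its lowest located minimum at ωB97M-V/def2-TZVP//B3LYP-D3(BJ)/def2-SVP in the gas phase.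

The free energy of activation is the difference in Gibbs free energy between the transition state and the reactant, the quantity that enters the rate of the step. Here the step has a 26.2 kcal/mol barrier in free energy (harmonic, 1 atm) above the reactant at its lowest located minimum at ωB97M-V/def2-TZVP//B3LYP-D3(BJ)/def2-SVP in the gas phase. Treating the low modes after Grimme brings a 26.5 kcal/mol barrier in free energy (low modes after Grimme, 1 atm) above the reactant at its lowest located minimum at ωB97M-V/def2-TZVP//B3LYP-D3(BJ)/def2-SVP in the gas phase. A change of standard state then brings a 26.2 kcal/mol barrier in free energy (harmonic, 1 M) above the reactant at its lowest located minimum at ωB97M-V/def2-TZVP//B3LYP-D3(BJ)/def2-SVP in the gas phase. With the Grimme treatment, that change brings a 26.5 kcal/mol barrier in free energy (low modes after Grimme, 1 M) above the reactant at its lowest located minimum at ωB97M-V/def2-TZVP//B3LYP-D3(BJ)/def2-SVP in the gas phase.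

Now, where does the step lead? The path ends with a reaction energy in electronic energy between the minima at the two ends of the path at ωB97M-V/def2-TZVP//B3LYP-D3(BJ)/def2-SVP in the gas phase that comes to 0.8 kcal/mol. Beside it stands a reaction energy in electronic energy between the minima at the two ends of the path at B3LYP-D3(BJ)/def2-SVP in the gas phase that comes to -10.4 kcal/mol. Then comes a reaction energy in electronic energy between the separate, relaxed molecules of the two sides at ωB97M-V/def2-TZVP//B3LYP-D3(BJ)/def2-SVP in the gas phase that comes to 2.3 kcal/mol. The blind forecast of 6.0 kcal/mol for the reaction energy in electronic energy between the separate, relaxed molecules of the two sides at ωB97M-V/def2-TZVP//B3LYP-D3(BJ)/def2-SVP in the gas phase was 3.7 kcal/mol too high.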